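The question is which bonds change in the step `COC(=O)O[C:8]([CH2:6][CH2:3][CH:9]=[CH2:1])=[CH2:2]>>COC(=O)O[C:8](=[CH2:6])[CH2:2][CH2:1][CH:9]=[CH2:3]` and what barrier the calculation gives for it.

C1-C2 has to form and C3-C6 has to break. Read along the reactant: C2 is a methylene end double-bonded to C8, C8 carries the oxygen of the methyl carbonate group and is joined to C6, C6 is joined to C3, C3 is joined to C9, and C9 is double-bonded to the methylene end C1. That gives a chain of six carbons with a double bond at each end and the two methylene carbons C6 and C3 in the middle. The bond to be broken is the one between those two middle carbons; the bond to be made joins the two ends of the chain. With the ends joined and the middle cut, the double bonds have to shift as well. C9-C3 rises to a double bond and C6-C8 rises to a double bond. C1-C9 drops to a single bond and C8-C2 drops to a single bond. One bond forms, one breaks and four change their order, all among the six carbons C1, C2, C8, C6, C3 and C9. The carbonate group stays on C8 throughout, and its bonds stand outside the change. Drawn without labels, both sides are the same compound: C8 again holds the carbonate oxygen, a methylene end, now C6, and a link of two carbons, now C2 and C1, that runs to a terminal double bond, now C9-C3. Neither side bears a formal charge. At the transition state the reacting atoms form a ring of six atoms, and its shape is a chair. The remaining question is how high that chair transition state stands.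

No structure was relaxed in a solvent: each number there rests on single points at the gas-phase geometries and is set against the gas phase; energies are electronic, at B3LYP-D3(BJ)/def2-SVP, the barrier counted from the minimum at the reactant end of the path; 0.5 kcal/mol or less counts as about the same. The calculation gives this step a barrier of 32.6 kcal/mol in the gas phase. With the conductor-like model, acetonitrile raises the barrier by 0.3 kcal/mol; toluene raises it by 0.2 kcal/mol: both count as about the same as in the gas phase. With SMD, acetonitrile raises the barrier by 0.2 kcal/mol; toluene leaves it unchanged to the tenth of a kcal/mol: both count as about the same as in the gas phase. Which of the two continuum models is used, the conductor-like one or SMD, moves the barrier by no more than 0.5 kcal/mol for either solvent. Charges are IAO charges. The labelled atoms are the six carbons of the chain as drawn, and at them C1-C2 forms, C3-C6 breaks, C9-C3 rises to a double bond, C6-C8 rises to a double bond, C1-C9 drops to a single bond and C8-C2 drops to a single bond. Signs aside, the labelled atoms bear about as much charge at the transition state as at the reactant end of the path. Take 100 steps computed alike whose labelled atoms bear about as much charge, signs aside, at the transition state: acetonitrile in the conductor-like model lowers the barrier in 51 of them, leaves it about the same in 33 and raises it in 16; this step is among the 33 with about the same barrier; in SMD acetonitrile leaves this step's barrier about the same.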